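`C/[CH:6]=[C:1](\CC#N)[O:3][B:4](C)C.C[CH:5]=[O:8]`

The bonds that have to be made and broken here are C6-C5, B4-O8 and O3-B4, in this reaction: `C/[CH:6]=[C:1](\CC#N)[O:3][B:4](C)C.C[CH:5]=[O:8]>>C[C@@H:6]([C:1](CC#N)=[O:3])[C@@H:5](C)[O:8][B:4](C)C`.

What are the molecules on the two sides? On the left stand two: the boron enolate `C/C=C(\CC#N)OB(C)C` and acetaldehyde, `C[CH:5]=[O:8]`. On the right stands one: `C[B:4](C)[O:8][C@H:5](C)[C@@H:6](C)[C:1](=[O:3])CC#N`, a ketone whose second oxygen, O8, is bonded to boron.

The step drawn here, read from left to right, is an aldol addition of a boron enolate to an aldehyde over a ring of six in which boron passes from the enolate's oxygen to the aldehyde's.

Which bonds are new on the right, and which are gone? C6-C5 forms, joining the alkene carbon C6 of the enolate to the carbonyl carbon C5 of the aldehyde. B4-O8 forms, joining boron to the aldehyde's oxygen. O3-B4 breaks, and the enolate's oxygen parts from boron.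

Which bonds change their drawn order? C1-O3 rises to a double bond and becomes the carbonyl group of the ketone. C6-C1 drops to a single bond. O8-C5 drops to a single bond as well.

What sits at the reacting atoms? C1 carries a cyanomethyl group, C6 and C5 one methyl group each, and B4 two methyl groups. The enolate's double bond is drawn with a defined configuration, its methyl group on the same side as the cyanomethyl group. In the product, C6 and C5 are both drawn as stereocentres.

The level is B3LYP-D3(BJ)/def2-SVP in the gas phase, for geometries and harmonic frequencies too; the class is one in which two molecules become one; the two reaction energies told here are taken between the separate, relaxed molecules of the two sides, as the product side's energy less the reactant side's; 298.15 K, every species an ideal gas at 1 atm; the entropy term means minus the temperature times the entropy of the product side less that of the reactant side, so lost entropy shows as a plus. This step's reaction energy: -29.3 kcal/mol in electronic energy, -13.4 kcal/mol in free energy; the correction is +15.9 kcal/mol. The entropy term alone comes to +12.7 kcal/mol: the product is one molecule where two moved and turned freely, and that motion is now vibration; the rest of the correction, +3.2 kcal/mol, is zero-point energy and thermal enthalpy. Taking every class together, over 30,148 computed steps in which two molecules become one, none larger than 28 non-hydrogen atoms, the corrections have +18.1 kcal/mol as their median, and four in five of them lie from +16.0 kcal/mol to +19.8 kcal/mol; for a similar step of a class not counted here the rule by the count of molecules says: add 18.1 kcal/mol to its electronic reaction energy; margin 2.1 kcal/mol. That margin comes from the classes counted, most of them cycloadditions, and does not hold for every class: many steps that join two molecules add only about 15 kcal/mol. In this one class 70 steps are counted: median correction +16.3 kcal/mol, four fifths of them between +15.0 kcal/mol and +16.9 kcal/mol; this step lies inside that range. Knowing the class sharpens the estimate: add 16.3 kcal/mol to the electronic reaction energy of a further step to reach the one in free energy, margin 1.3 kcal/mol, that range's farthest reach from its median, which covers at least four in five of the counted steps; the margins told here describe the correction's spread, not the reaction energy's accuracy. Here the rule by the count of molecules yields -11.2 kcal/mol and the calculation -13.4 kcal/mol: a gap of 2.2 kcal/mol, outside that rule's margin of 2.1 kcal/mol. The class's rule yields -29.3 kcal/mol plus 16.3 kcal/mol, that is -13.0 kcal/mol, and leaves 0.4 kcal/mol to the computed -13.4 kcal/mol: inside the class's margin of 1.3 kcal/mol; here the class's rule comes nearer.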